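How high is the barrier for `CC(=O)[CH:9]=[N+:8]=[N-:2].COC(OC)/[CH:7]=[CH:3]/C>>COC(OC)[C@H:7]1[N:2]=[N:8][C@H:9](C(C)=O)[C@@H:3]1C`, and what does its transition state look like?

Seeing these structures, the forecaster thought that the acetyl group on C9 would pull electron density out of the dipole. As drawn, from left to right, this step is a 1,3-dipolar cycloaddition of a diazo compound to an alkene. Partner A is `CC(=O)[CH:9]=[N+:8]=[N-:2]`, which bears N2, N8 and C9, and partner B is `C/[CH:3]=[CH:7]/C(OC)OC`, which bears C3 and C7.

Let us read the drawing before going on. C9 carries the acetyl group, and N2 is the terminal nitrogen of the chain C9, N8, N2. C3 carries a methyl group and C7 carries an acetal group. The new bond C9-C3 forms at one end, the new bond N2-C7 forms at the other, and C3-C7 and C9-N8 each drop to a single bond. A ring of five atoms closes.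

The forecaster judged that the methyl group and the acetal group would leave the alkene roughly neutral. From that pairing it inferred a figure for the barrier in electronic energy. The forecaster reasoned that the diazo carbon would be the nucleophilic, soft end of the dipole. It expected C9 to bond to C3, which it mistook for the less substituted carbon although C3 and C7 are equally substituted, and expected C9-C3 to be the more advanced bond. The forecaster assumed that nitrogen-carbon bond formation would trail here. It also expected the acetal group on C7 to push N2 further out, so N2-C7 should stay the longer of the two distances. Both distances should remain long against the final single bonds, and the two partners should be only modestly distorted. The forecaster concluded that the transition state would lie on the early side.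

Now to the calculation, beginning with the geometry of the saddle point. The path has a single stage, and the saddle point has a single imaginary frequency of 457i cm-1. Of the stretching of the two forming bonds in the imaginary mode, C9-C3 makes up 60%.

Take the carbon-carbon contact next: the optimised structure has C9-C3 at 2.22 Å at the transition state. The forecast of 2.22 Å for C9-C3 is exactly the calculated value and counts as a hit. The other new bond stands with N2-C7 at 2.19 Å. The forecast of 2.42 Å for N2-C7 is 0.23 Å longer than the calculated value. The finished ring carries C9-C3 at 1.54 Å at the product end of the path and N2-C7 at 1.50 Å.

To judge how far the bonds have come, note that the charges are IAO charges and the bond orders are of Wiberg's kind, in the IAO basis, at B3LYP-D3(BJ)/def2-SVP. The two new bonds show a C9-C3 bond order of 0.36 at the transition state and an N2-C7 bond order of 0.34. Within the partners, the calculation has a C9-N8 bond order of 1.21, a C3-C7 bond order of 1.50 and an N8-N2 bond order of 2.26. C9-C3 has covered 37% of the way to its product bond order, and N2-C7 has covered 36% of the way to its product bond order. The two forming bonds have made 37% of their change in bond order on average. At the transition state, C9-C3 and N2-C7 are about equally far along, and the step has a synchronicity of 0.97 at the transition state. The blind forecast that the transition state would be early holds: this is an early transition state.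

How much energy does all of this take? For the numbers that follow, here the level is ωB97M-V/def2-TZVP//B3LYP-D3(BJ)/def2-SVP in the gas phase, energies are told in electronic energy and a barrier is measured from the separated molecules, save where something else is named. Between the two ends of the step lies a reaction energy of -32.3 kcal/mol between the separate, relaxed molecules of the two sides, in electronic energy at ωB97M-V/def2-TZVP//B3LYP-D3(BJ)/def2-SVP in the gas phase. Broken into its parts, the 24.9 kcal/mol of electronic energy to distort partner A, the 10.6 kcal/mol of electronic energy to distort partner B and the electronic interaction energy of -21.6 kcal/mol between them add up to the barrier of 13.9 kcal/mol in electronic energy above the separated molecules at B3LYP-D3(BJ)/def2-SVP in the gas phase. For the height itself, on the geometries optimised at B3LYP-D3(BJ)/def2-SVP, the saddle point's and those of the minima on both sides, the barrier in electronic energy above the separated molecules in the gas phase comes to 13.9 kcal/mol at B3LYP-D3(BJ)/def2-SVP, 17.5 kcal/mol at B3LYP-D3(BJ)/def2-TZVP, 17.7 kcal/mol at ωB97X-D/6-311+G(d,p), 16.9 kcal/mol at ωB97X-D/def2-SVP and 18.1 kcal/mol at ωB97M-V/def2-TZVP. The blind forecast of 20.0 kcal/mol for the barrier in electronic energy above the separated molecules at ωB97M-V/def2-TZVP//B3LYP-D3(BJ)/def2-SVP in the gas phase lies 1.9 kcal/mol over the calculated value and counts as a hit.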